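`C(N1C[C@H](C)N(C(C2CCCC2)=O)CC1)c1cc(F)[cH:7][c:2]([NH:5][C:4](=[O:3])[c:1]2[cH:8]cc(nc2)C)c1C`

The part that moves is the bond C4-N5, which links the carbonyl carbon C4 to the nitrogen N5 in `C(N1C[C@H](C)N(C(C2CCCC2)=O)CC1)c1cc(F)[cH:7][c:2]([NH:5][C:4](=[O:3])[c:1]2[cH:8]cc(nc2)C)c1C`. The motion is a rotation around the bond from carbon to nitrogen in an N-aryl amide. On the acyl side, C4 carries the oxygen O3 and joins a methylpyridine ring through C1, with the ring carbon C8 beside C1. On the nitrogen side, N5 carries the hydrogen H5 and joins a benzene ring through C2. That benzene ring has a methyl group on one flank of C2 and the ring carbon C7 on the other. Further round it bears a fluorine and a methylene arm leading to a piperazine ring, whose far nitrogen holds a cyclopentanecarbonyl group and whose neighbouring carbon holds a methyl group.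

The drawing leaves several matters open. Where do C2 and H5 stand relative to O3 at each end of the turn? How far does the bond C4-N5 stretch on the way? Does N5 stay in one plane with its neighbours? Do the rings on either side turn along with the bond? What energy does the passage cost, and do the two ends differ?

The neural network potential OrbMol v2 yielded energies and geometries. In the first minimum C2 stands on the side of O3, and in the second minimum H5 does. At the transition state C2 and H5 straddle the carbonyl plane and lean toward O3. Torsions follow the turn. The torsion O3-C4-N5-H5 reads 71° at the transition state, against about 170° in the first minimum and about 0° in the second minimum. The torsion O3-C4-N5-C2 moves from about 0° through -62° in the transition state to about -160°. C4-N5 measures 1.44 Å at the saddle, against 1.37 Å in the first minimum and 1.37 Å in the second minimum. In the first minimum the total of the bond angles around N5 is 360°, at the saddle point about 340°, in the second minimum 357°. At the saddle point C4-O3 comes to 1.20 Å; it is 1.21 Å in the first minimum and 1.22 Å in the second minimum. On the acyl side, a turn about C1-C4 comes with the motion. At the saddle point the tilt about C1-C4, counted from flat, comes to about 5°; it is about 25° in the first minimum and about 40° in the second minimum. The potential aims to copy ωB97M-V/def2-TZVPD. On the nitrogen side, the group joined through N5-C2 turns as well. The departure from flat about N5-C2 passes from about 15° in the first minimum to about 30° in the transition state and to about 60° in the second minimum. The zero is the starting form, with gas-phase electronic energy. The passage from start to end crosses a barrier of 13.2 kcal/mol. The path started from a single initial conformer. The end minus the start is 0.4 kcal/mol, too little to call one the lower. Just one of the two ways over the top was calculated.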